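In `Br[C:4]#[N+:5][O-:8].COC(=O)[C:2]#[C:1]C(C)(C)C>>COC(=O)[c:2]1[c:4](Br)[n:5][o:8][c:1]1C(C)(C)C`, two bonds have to be made, C4-C2 and O8-C1, and no bond is drawn as broken. The step drawn here, read from left to right, is a 1,3-dipolar cycloaddition of a nitrile oxide to an alkyne. The two molecules combine into one, and no atom leaves. The nitrile oxide on the left is a chain that runs from bromine through C4 and N5 to O8: C4 carries the bromine, a triple bond joins C4 to N5, N5 bears a formal positive charge, and O8, attached to N5 by a single bond, bears a formal negative charge. Its partner is an alkyne whose triple bond joins C2 and C1. C2 carries a methyl ester group, attached through the carbonyl carbon of the ester, and C1 carries a tert-butyl group, attached through its central carbon. The product is a neutral isoxazole, whose five-membered ring runs from O8 through N5, C4, C2 and C1 and back to O8. C4-N5 and C2-C1, drawn as triple bonds on the left, are ring bonds in the product. The formal charges on N5 and O8 are absent from the product as drawn. The two levels differ in how the energy is computed, not in the structures: the geometries are those of B3LYP-D3(BJ)/def2-SVP; each reaction energy is taken between the separate, relaxed molecules of the two sides; the comparison is of electronic energies in the gas phase. This step's reaction energy is -89.5 kcal/mol at M06-2X/def2-TZVP and -94.8 kcal/mol at ωB97M-V/def2-TZVP; that is a shift of -5.3 kcal/mol. For this class (231 counted steps), the median shift is -4.8 kcal/mol and eight of ten fall between -5.4 kcal/mol and -3.9 kcal/mol; this step, one of those counted, lies inside that span. Given a further step of the class, take 4.8 kcal/mol off its reaction energy at M06-2X/def2-TZVP to estimate the one at ωB97M-V/def2-TZVP, allowing 0.9 kcal/mol, as far as that span reaches from the median; that margin is on the change of level alone. For this step the rule yields -89.5 kcal/mol less 4.8 kcal/mol, that is -94.3 kcal/mol; at ωB97M-V/def2-TZVP the calculation gives -94.8 kcal/mol, 0.5 kcal/mol away, inside the margin.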